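Two structures stand at the start: `C[C:9](=O)[O:2]/[CH:8]=[C:1](/Br)[C:7](C)=[O:4]>>C[C:9](=O)[O:4]/[C:7](C)=[C:1](/Br)[CH:8]=[O:2]`. The forecaster thought of an acetyl group that would pass from one oxygen of the framework to the other. What can be read off the drawing before anything is weighed? As drawn, from left to right, this step is a 1,5-shift of an acyl group between the two oxygens of an enol ester of a 1,3-dicarbonyl compound. On the left, the acetyl carbon C9 sits on O2, and O2 sits on C8. C8 is double-bonded to C1, C1 bears the bromine, and C7 carries a methyl group and the carbonyl oxygen O4. On the right, C9 sits on O4 and C8 has become an aldehyde carbon. O4-C9 forms and O2-C9 breaks. C7-C1 rises to a double bond and C1-C8 drops to a single bond, while C8-O2 rises to a double bond and O4-C7 drops to a single bond.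

What would somebody with only these drawings conclude? The forecaster pictured C9 partly bonded to both oxygens in a cyclic array. It reasoned that the shift should run without strong charge separation, and it judged the cost from concerted shifts of this type. The forecaster reasoned that the two oxygens should act as nearly equivalent partners, so the transition state should sit in the middle of the path. The two partial bonds should be of similar length and stretched past a normal single bond. The forecaster reasoned that the aldehyde product should be a little less stable than the reactant, so O4-C9 should be marginally longer than O2-C9, but this mistakenly runs Hammond's postulate backwards: a less stable product points to a later transition state and a shorter forming bond.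

Each of these claims needs its number, and any energy needs a convention. Unless something else is named, an energy here is an electronic energy with zero-point energy at ωB97M-V/def2-TZVP on geometries from B3LYP-D3(BJ)/def2-SVP in the gas phase, and a barrier is counted from the reactant at its lowest located minimum. How do the two ends of the step compare? The calculation finds a reaction energy of 1.0 kcal/mol in electronic energy with zero-point energy between the separate, relaxed molecules of the two sides at ωB97M-V/def2-TZVP//B3LYP-D3(BJ)/def2-SVP in the gas phase. How high is the climb, and how much does the figure depend on the method chosen? The barrier in electronic energy with zero-point energy above the reactant at its lowest located minimum in the gas phase, always with the saddle point and the minima on both sides as optimised at B3LYP-D3(BJ)/def2-SVP, comes to 13.6 kcal/mol at B3LYP-D3(BJ)/def2-SVP, 15.3 kcal/mol at B3LYP/6-31G(d), 18.7 kcal/mol at M06-2X/def2-TZVP, 14.3 kcal/mol at PBE0-D3(BJ)/def2-SVP and 16.1 kcal/mol at ωB97M-V/def2-TZVP. The blind forecast of 31.0 kcal/mol for the barrier in electronic energy with zero-point energy above the reactant at its lowest located minimum at ωB97M-V/def2-TZVP//B3LYP-D3(BJ)/def2-SVP in the gas phase lies 14.9 kcal/mol over the calculated value.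

Is there one saddle point on the way, or several? The path has a single stage, with a single imaginary frequency of 398i cm-1 at the saddle point. What does that structure look like? Take the bond that breaks, which shows O2-C9 at 1.40 Å at the reactant end of the path and then O2-C9 at 1.79 Å at the transition state. The forecast of 1.88 Å for O2-C9 is 0.09 Å longer than the calculated value and counts as a hit. Then the bond that forms: the optimised saddle point has O4-C9 at 1.78 Å. The forecast of 1.96 Å for O4-C9 is 0.18 Å longer than the calculated value. The path closes with O4-C9 at 1.39 Å at the product end of the path. Set side by side, O4-C9 at the transition state, 1.78 Å, and O2-C9, 1.79 Å, are about the same.

A length says only so much, so what of the bond orders and charges? The charges are IAO charges and the bond orders are of Wiberg's kind, in the IAO basis, at B3LYP-D3(BJ)/def2-SVP. At the saddle point stand O4-C9 with a bond order of 0.44 at the transition state and O2-C9 with a bond order of 0.43. The carbon-oxygen bonds of the framework show C8-O2 with a bond order of 1.45 and O4-C7 with a bond order of 1.43. Its carbon-carbon bonds show C7-C1 with a bond order of 1.30 and C1-C8 with a bond order of 1.37. And the three atoms at the centre of the shift? O2 has a charge of -0.32 e on O2 at the reactant end of the path and a charge of -0.38 e on O2 at the transition state. O4 has a charge of -0.42 e on O4 at the reactant end of the path and a charge of -0.39 e on O4 at the transition state. C9 has a charge of 0.55 e on C9 at the reactant end of the path and a charge of 0.55 e on C9 at the transition state.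

One question stays: where on the path does the saddle point stand? O4-C9 stands at 45% of its change in bond order, and O2-C9 stands at 55% of its change in bond order. Of the stretching of the two forming and breaking bonds in the imaginary mode, O4-C9 makes up 47%, and of the stretching of the two forming and breaking bonds in the imaginary mode, O2-C9 makes up 53%. The two forming and breaking bonds have made 50% of their change in bond order on average at the transition state. The blind forecast that the transition state would be central holds: the transition state is central.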